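Which way round does `C#CCC(F)F` add to `C=[N+]([O-])CC`, and how much separates the two ways?

Good question, and the place to begin is the drawing, before any energy comes in. Write the two molecules with their atoms labelled: `CC[N+:2](=[CH2:1])[O-:7]` and `FC(F)C[C:3]#[CH:4]`. In the nitrone, C1 is a methylene end with two hydrogens, doubly bonded to N2. N2 carries the positive charge and the ethyl group, and O7, attached to N2, carries the negative charge. The reacting ends of this molecule are C1 and O7, with N2 between them. In the alkyne, the triple bond joins C3 and C4. C4 is the terminal carbon and bears one hydrogen. C3 bears the chain: a methylene group attached to the difluoromethyl group. The substituents next to the reacting atoms are the ethyl group on N2 and that chain on C3.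

Now the fork. Each end of the nitrone must find one end of the triple bond, and a ring of five atoms closes, holding N2, O7, C1, C3 and C4. Two orientations exist, and each path is named after the atom that the substituted alkyne carbon C3 meets. One is the substituted carbon at carbon path, `CC[N+:2](=[CH2:1])[O-:7].FC(F)C[C:3]#[CH:4]>>CC[N:2]1[CH2:1][C:3](CC(F)F)=[CH:4][O:7]1`. There C1-C3 forms and O7-C4 forms, and the product is `CCN1CC(CC(F)F)=CO1`. The other is the substituted carbon at oxygen path, `CC[N+:2](=[CH2:1])[O-:7].FC(F)C[C:3]#[CH:4]>>CC[N:2]1[CH2:1][CH:4]=[C:3](CC(F)F)[O:7]1`. There C1-C4 forms and O7-C3 forms, and the product is `CC[N:2]1[CH2:1][CH:4]=[C:3](CC(F)F)[O:7]1`. On both paths C1-N2 drops to a single bond, and the triple bond between C3 and C4 becomes a double bond. The chain ends up on the ring carbon bonded to C1 on one path, and on the ring carbon bonded to O7 on the other.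

What might one say from the structures alone? Before any calculation, the forecaster reasoned, mistakenly, that C1 would carry the larger share of the reactive occupied orbital of the nitrone, when in fact the oxygen, O7, does. It thought that the terminal C4 would have the larger coefficient in the accepting orbital of the alkyne. On the forecaster's premises, the best orbital match should then pair C1 with C4 and O7 with C3. The chain on C3 should also sit more comfortably beside the small oxygen than beside C1. The difluoromethyl group was thought to blunt that preference only mildly. The forecaster expected that the substituted carbon at oxygen path would have the lower barrier. The forecaster guessed a size for the gap as well.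

The setting, unless another is named: electronic energy, ωB97M-V/def2-TZVP//B3LYP-D3(BJ)/def2-SVP, the gas phase, with a barrier measured from the separated molecules. The blind forecast that the substituted carbon at oxygen path would have the lower barrier holds: the barrier in electronic energy above the separated molecules at ωB97M-V/def2-TZVP//B3LYP-D3(BJ)/def2-SVP in the gas phase on the substituted carbon at oxygen path, 11.1 kcal/mol, is lower than that on the substituted carbon at carbon path, 12.6 kcal/mol. On the size, the blind forecast of 2.0 kcal/mol for the gap by which the substituted carbon at oxygen path would lie below the other, both barriers taken in electronic energy above the separated molecules at ωB97M-V/def2-TZVP//B3LYP-D3(BJ)/def2-SVP in the gas phase, came out 0.5 kcal/mol too large, which counts as a hit.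

Now let us look at the geometry behind those barriers. In both transition states the reacting atoms form a ring of five atoms. Where C1 meets C3, the saddle point shows lengths of 2.18 Å for C1-C3 and 2.11 Å for O7-C4 at the transition state of the substituted carbon at carbon path. A yardstick is needed next: by bond order is meant the Wiberg bond order in the IAO basis, at B3LYP-D3(BJ)/def2-SVP. C1-C3 has made 34% of its change in bond order at the transition state of the substituted carbon at carbon path, and O7-C4 has made 30% of its change in bond order. Comparing the pair, at the transition state of the substituted carbon at carbon path, C1-C3 and O7-C4 are about equally far along.

Take the other orientation in the same way. Its saddle point shows lengths of 2.16 Å for C1-C4 and 2.20 Å for O7-C3 at the transition state of the substituted carbon at oxygen path. C1-C4 has made 35% of its change in bond order, and O7-C3 has made 26% of its change in bond order. As to where the saddle points lie along the way, the transition state is early in both paths.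

Now set the two paths side by side. The substituted carbon at oxygen path is favoured over the substituted carbon at carbon path, of the paths computed: the barrier in electronic energy above the separated molecules at ωB97M-V/def2-TZVP//B3LYP-D3(BJ)/def2-SVP in the gas phase of the substituted carbon at oxygen path lies 1.5 kcal/mol below that of the substituted carbon at carbon path.

Next come the two products. The reaction energy in electronic energy between the separate, relaxed molecules of the two sides at ωB97M-V/def2-TZVP//B3LYP-D3(BJ)/def2-SVP in the gas phase on the substituted carbon at oxygen path, -53.3 kcal/mol, is lower than that on the substituted carbon at carbon path, -50.7 kcal/mol.

A final look at the barriers comes from the method that supplied the geometries: the barrier in electronic energy above the separated molecules at B3LYP-D3(BJ)/def2-SVP in the gas phase on the substituted carbon at carbon path, 6.9 kcal/mol, and that on the substituted carbon at oxygen path, 6.2 kcal/mol, are about the same.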